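Notes to self, straight from the drawing. In `COc1ccc([C:1]#[N+:2][CH2-:6])cc1`, C1 carries a benzene ring with a methoxy group para to it. C6, the other reacting end, is a methylene carbon with the formal negative charge, and N2 between the two ends has the formal positive charge. In `C[C:7]#[CH:5]`, the alkyne carbon C7 carries a methyl group and the terminal carbon C5 carries one hydrogen. The whole step as drawn: `COc1ccc([C:1]#[N+:2][CH2-:6])cc1.C[C:7]#[CH:5]>>COc1ccc([C:1]2=[N:2][CH2:6][CH:5]=[C:7]2C)cc1`. The step drawn here, read from left to right, is a 1,3-dipolar cycloaddition of a nitrile ylide to an alkyne.

Two bonds are new on the product side. C1-C7 forms between the aryl-bearing end of the ylide and the methyl-bearing alkyne carbon. C6-C5 forms between the methylene end and the hydrogen-bearing alkyne carbon. The aryl and methyl groups end up on neighbouring atoms, C1 and C7. C7-C5, the triple bond of the alkyne, drops to a double bond. The carbon-nitrogen triple bond of the ylide is drawn as a double bond in the product, an imine. No connection between two atoms is gone on the product side, and both formal charges are gone from the drawing. The two molecules have become one, `COc1ccc([C:1]2=[N:2][CH2:6][CH:5]=[C:7]2C)cc1`, which holds a five-membered ring with one nitrogen in it.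

The class is one in which two molecules become one; the two reaction energies told here are taken between the separate, relaxed molecules of the two sides, as the product side's energy less the reactant side's; a single level serves throughout, B3LYP-D3(BJ)/def2-SVP in the gas phase, for geometries and harmonic frequencies too; free energies are for ideal gases at 298.15 K, each species at 1 atm. The correction of this step is +18.7 kcal/mol: its reaction energy is -89.4 kcal/mol in electronic energy and -70.7 kcal/mol in free energy. The entropy term alone comes to +14.5 kcal/mol: the product is one molecule where two moved and turned freely, and that motion is now vibration; the remaining +4.2 kcal/mol of the correction comes from zero-point energy and thermal enthalpy. Class aside, over 22,021 computed steps in which two molecules become one, none larger than 28 non-hydrogen atoms, the corrections have their median at +18.1 kcal/mol; +16.1 kcal/mol to +19.7 kcal/mol holds four in five; a step of an unknown class can go by this: add 18.1 kcal/mol to its electronic reaction energy, give or take 2.0 kcal/mol. That count is mostly of cycloadditions, though, and a whole class of any kind can lie outside its margin, often at about 15 kcal/mol. +19.5 kcal/mol is the median correction of 296 counted steps of this one class; four in five of them lie from +18.7 kcal/mol to +20.5 kcal/mol; this step lies at the lower end of that range. For a further step of the class: add 19.5 kcal/mol to its electronic reaction energy to obtain the one in free energy; margin 1.0 kcal/mol, that range's farthest reach from its median; a margin here is on the correction alone, not on the reaction energy's own accuracy. Worked on this step, the rule by the count of molecules gives -71.3 kcal/mol; computed: -70.7 kcal/mol; 0.6 kcal/mol apart, inside the count's margin of 2.0 kcal/mol. With the class's median instead, -89.4 kcal/mol plus 19.5 kcal/mol makes -69.9 kcal/mol, 0.8 kcal/mol away from the computed -70.7 kcal/mol, inside the class's margin of 1.0 kcal/mol; of the two the rule by the count of molecules lands nearer.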